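Begin at the reactant end of the path, before any bond has started to change, with the ring closed. The reaction as drawn is `C[C@@H:4]1[CH:5]=[C:9](F)[CH2:1][S:3]1(=O)=O>>C/[CH:4]=[CH:5]/[C:9](F)=[CH2:1].O=[S:3]=O`. The step drawn here, read from left to right, is a cheletropic loss of sulfur dioxide from a 3-sulfolene to a diene.

The reactant, `C[C@@H:4]1[CH:5]=[C:9](F)[CH2:1][S:3]1(=O)=O`, is a ring of five atoms: going round it, S3, C4, C5, C9 and C1, and from C1 back to S3. S3 is the sulfur. It carries two oxygens, each drawn with a double bond; these oxygens bear no labels, and no bond to them stands among the bonds that change. S3 is joined within the ring to two carbons, C4 and C1, each by a single bond. The ring holds one carbon-carbon double bond, between C5 and C9, and C4-C5 and C9-C1 are drawn as single bonds.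

Now the groups on these atoms. C4 bears a methyl group and one hydrogen, and it is the one stereocentre of the molecule. C5 bears one hydrogen. C9 bears a fluorine. C1 is a methylene carbon with two hydrogens. The two carbons bonded to sulfur therefore differ as drawn: C4 has the methyl group, and C1 has hydrogens alone. The fluorine stands on a doubly bonded ring carbon that is next to C1, and C9 has no bond to S3. C5, the other doubly bonded ring carbon, is next to the methyl-bearing C4.

Two bonds break in this step, C4-S3 and C1-S3, both at the same sulfur. Their loss sets S3 free with its two oxygens as sulfur dioxide, `O=S=O`. No new bond between atoms appears in the drawing; the other three changes are changes of order along the carbon chain. C4-C5 rises to a double bond. C9-C1 rises to a double bond. C5-C9 drops to a single bond. The four carbons stay linked in the same sequence and come away as the open-chain diene `C/[CH:4]=[CH:5]/[C:9](F)=[CH2:1]`. In it C1 is a terminal methylene, C9 still bears the fluorine, and C4 still bears the methyl group, now on a double bond drawn trans.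

At B3LYP-D3(BJ)/def2-SVP in the gas phase: electronic energies, counted from the minimum at the reactant end of the path; a bond's progress is the share made of its change in Wiberg bond order between the path's two ends. The barrier comes to 18.2 kcal/mol, the reaction energy to +0.2 kcal/mol. The saddle point in numbers: C4-S3 2.41 Å (bond order 0.30) and C1-S3 2.17 Å (bond order 0.43). On the mean the two breaking bonds have come 52% of their way at the saddle point; the 408 steps of its class computed alike show a median of 54%, eight of ten between 50% and 58%: this step lies inside that span. Up to a reaction energy of +1.1 kcal/mol, their median, these steps make up the half with the lower reaction energies, with saddle points at a median of 54%; the other half at 55%: within a point of each other: in this class the two halves do not part; this step is of the half with the lower reaction energies. Its class beside two others computed alike, in the order of their median reaction energies; each gives that median and the median of how far the bonds have come at the saddle points: an allylboration of an aldehyde, 67 steps: -36.4 kcal/mol, 38%; a [3,3]-sigmatropic rearrangement of an allylic imidate to an amide (the Overman type), 90 steps: -19.1 kcal/mol, 45%; this step's class, 408 steps: +1.1 kcal/mol, 54%. Eight of ten or more of the steps of this step's class keep within 4 points of its median; allow for as much on a next step of the class. This step's barrier is better taken from ωB97M-V/def2-TZVP, which on the same geometries gives 31.2 kcal/mol. For steps of this kind ωB97M-V/def2-TZVP puts the reaction energy about 13 kcal/mol higher than B3LYP-D3(BJ)/def2-SVP does, which would make it about +13 kcal/mol for this step. At ωB97M-V/def2-TZVP the median reaction energy for this step's class would be about +14 kcal/mol in place of +1.1 kcal/mol.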